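The forecaster could see the structures and the bonds that change, and it could see no number of the calculation. The reaction as drawn is `c1c[n:8][c:3]([N:9]=[N+:7]=[N-:6])cc1C1OCCO1>>c1c[n:8]2[n:6][n:7][n:9][c:3]2cc1C1OCCO1`. The step drawn here, read from left to right, is an azide-tetrazole ring closure.

What can be read off the drawing? The azide chain stands on C3, with N9 bonded to that carbon and N6 at the free end of the chain. C3 is also bonded to the ring nitrogen N8. N8-N6 forms, and C3-N9 gains double-bond character. The product carries a five-membered ring fused to the six-membered one.

How high should the barrier be? The forecaster argued that the cost would come from disturbing the six-membered ring and from bending the linear azide toward it. It reasoned that the forming bond would repay part of that cost. It inferred a figure for the barrier from the moderate heating it expected such closures to need.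

How long should the forming bond be at the top of the path? The forecaster expected N8-N6 to be stretched past the final single bond but still within bonding range.

What should the transition state look like? The forecaster judged that the azide would be partly bent there and that the ring would be partly disturbed. It concluded that the transition state would be central.

So, to the calculation, and to the barrier. Energies are given in enthalpy at ωB97M-V/def2-TZVP//B3LYP-D3(BJ)/def2-SVP in the gas phase, unless something else is named, and a barrier is counted from the reactant at its lowest located minimum. The climb comes out as a barrier of 18.8 kcal/mol in enthalpy above the reactant at its lowest located minimum at ωB97M-V/def2-TZVP//B3LYP-D3(BJ)/def2-SVP in the gas phase. The blind forecast of 21.0 kcal/mol for the barrier in enthalpy above the reactant at its lowest located minimum at ωB97M-V/def2-TZVP//B3LYP-D3(BJ)/def2-SVP in the gas phase was 2.2 kcal/mol too high.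

What separates the two ends of the step? The closure comes to a -4.7 kcal/mol reaction energy in enthalpy between the separate, relaxed molecules of the two sides at ωB97M-V/def2-TZVP//B3LYP-D3(BJ)/def2-SVP in the gas phase.

Next, the forming bond. The path ends on an N8-N6 distance of 1.35 Å at the product end of the path, and its top carries an N8-N6 distance of 1.99 Å at the transition state. The forecast of 1.95 Å for N8-N6 was 0.04 Å too short, which counts as a hit.

What charges do the two atoms being joined carry? Charges are IAO charges and bond orders are Wiberg bond orders in the IAO basis, at B3LYP-D3(BJ)/def2-SVP. Side by side stand N8 with a charge of -0.32 e at the reactant end of the path and N8 with a charge of -0.19 e at the transition state. The partner atom of the new bond offers N6 with a charge of -0.13 e at the reactant end of the path and N6 with a charge of -0.07 e at the transition state.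

Where on the path, then, does the top stand? The optimised structure has a bond order of 0.44 for N8-N6, a bond order of 1.18 for C3-N9 and a bond order of 2.09 for N7-N6. N8-N6 has covered 36% of the way to its product bond order. The path runs in one stage. The blind forecast that the transition state would be central does not hold: the saddle point is early.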